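Which bonds have to be made and broken in `CC[N+:4](=[CH2:1])[O-:8].C[CH:6]=[S:2]>>CC[N:4]1[CH2:1][S:2][C@H:6](C)[O:8]1`? As drawn, from left to right, this step is a 1,3-dipolar cycloaddition of a nitrone to a thiocarbonyl group. What is new on the product side? C1-S2 forms, and O8-C6 forms. What is gone? The two double bonds: C1-N4 drops to a single bond, and S2-C6 drops to a single bond. Now look at the molecules. On the left you have the nitrone, where N4 carries a formal positive charge and an ethyl group, O8 carries a formal negative charge, and C1 is a methylene end. Its partner is thioacetaldehyde, where C6 bears a methyl group and one hydrogen. And on the right? You see one neutral molecule, a saturated ring of five atoms running N4, C1, S2, C6, O8, with O8 bonded to N4. C6 is a stereocentre there, drawn as a single configuration. By reaction energy is meant the difference between the separate, relaxed molecules of the two sides; the energies are electronic, in the gas phase; one set of geometries, optimised at B3LYP-D3(BJ)/def2-SVP, serves both levels. For this step the calculation gives a reaction energy of -24.4 kcal/mol at B3LYP/def2-SVP and of -30.9 kcal/mol at B3LYP-D3(BJ)/def2-SVP; the shift is -6.5 kcal/mol. Within the class, over 48 counted steps, the shift has a median of -7.9 kcal/mol, eight of ten from -10.7 kcal/mol to -6.5 kcal/mol; this step, one of those counted, lies at the upper end of that span. On a further step of the class, the reaction energy at B3LYP-D3(BJ)/def2-SVP is estimated as the one at B3LYP/def2-SVP less 7.9 kcal/mol, usually to within 2.8 kcal/mol (how far that span reaches from its median); the margin is on the shift between the two levels alone, not on how accurate either level is. For this step the rule yields -24.4 kcal/mol less 7.9 kcal/mol, that is -32.3 kcal/mol; the value computed at B3LYP-D3(BJ)/def2-SVP is -30.9 kcal/mol; the difference, 1.4 kcal/mol, is inside the margin; taken over unchanged, the value at B3LYP/def2-SVP would lie 6.5 kcal/mol from the one at B3LYP-D3(BJ)/def2-SVP.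

How often such an estimate holds was counted on some computed cases of the class; for further cases it may hold less often.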